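Two bonds have to be made in `C/[CH:5]=[CH:9]/[CH:8]=[CH2:3].CC1(C)CC(C)(C)[C:4]1=[S:1]>>CC1(C)CC(C)(C)[C:4]12[C@H:5](C)[CH:9]=[CH:8][CH2:3][S:1]2`: C5-C4 and C3-S1. As drawn, from left to right, this step is a hetero-Diels-Alder reaction of a diene with a thiocarbonyl compound. No bond is broken outright: C4-S1 drops to a single bond, C5-C9 drops to a single bond, C8-C3 drops to a single bond, and C9-C8 rises to a double bond. The diene, `C/[CH:5]=[CH:9]/[CH:8]=[CH2:3]`, is an open chain of five carbons: a methyl group on C5, a double bond from C5 to C9, a single bond from C9 to C8, and a double bond from C8 to the methylene end C3. The methyl group and C8 stand trans across the C5-C9 double bond. The thiocarbonyl partner, `CC1(C)CC(C)(C)[C:4]1=[S:1]`, is a four-membered carbon ring with S1 doubly bonded to the ring atom C4. Each ring carbon bonded to C4 bears two methyl groups, and the fourth ring atom is a methylene group. The product, `CC1(C)CC(C)(C)[C:4]12[C@H:5](C)[CH:9]=[CH:8][CH2:3][S:1]2`, is a single spiro molecule: C4 is shared by the four-membered ring and a six-membered ring made up of C4, C5, C9, C8, C3 and S1. In it, C5 bears the methyl group and one hydrogen and is drawn with a defined configuration, C3 is a methylene group bonded to S1, and C4 carries no hydrogen. Reaction energies are differences between the separate, relaxed molecules of the two sides; one set of geometries, optimised at B3LYP-D3(BJ)/def2-SVP, serves both levels; all energies are electronic energies in the gas phase. This step's reaction energy is -5.0 kcal/mol at B3LYP/def2-SVP and -20.3 kcal/mol at B3LYP-D3(BJ)/def2-SVP: the reaction energy shifts by -15.3 kcal/mol. Over 160 counted steps of this class, the shift has a median of -11.5 kcal/mol, eight of ten from -14.2 kcal/mol to -7.9 kcal/mol; among those counted, this step lies under that span. As to a further step of the class, the class's rule gives that step's reaction energy at B3LYP-D3(BJ)/def2-SVP as the one at B3LYP/def2-SVP less 11.5 kcal/mol, with a margin of 3.6 kcal/mol (how far that span reaches from its median); what the margin covers is the shift's spread among the counted steps, not the error of either level. Applied to this step, the rule turns -5.0 kcal/mol into -16.5 kcal/mol (less 11.5 kcal/mol), against -20.3 kcal/mol at B3LYP-D3(BJ)/def2-SVP; the two values lie 3.8 kcal/mol apart, outside the margin; if the 11.5 kcal/mol is left out, the gap comes to 15.3 kcal/mol.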